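`O[C:6](O)=[NH:8].C=[C:5]=[CH:2][CH2:9]C`

C6-C5 and N8-H9 have to be made and C9-H9 has to be broken in `O[C:6](O)=[NH:8].C=[C:5]=[CH:2][CH2:9]C>>C=[C:5](/[CH:2]=[CH:9]\C)[C:6](O)(O)[NH2:8]`. What is called its class here: steps of two public data sets, computed anew, whose bonds form, break and change in order between the same elements and in the same pattern as this one's. One reactant, `[NH:8]=[C:6](O)O`, is built around C6, a carbon that carries two hydroxyl groups and a double bond to N8, and N8 bears one hydrogen of its own. The other reactant, `C=[C:5]=[CH:2][CH2:9]C`, is an allene with a chain of five carbons. Its C5 stands between two double bonds, one to a methylene end and one to C2. C2 bears one hydrogen and a single bond to C9. C9 is a saturated carbon that bears two hydrogens, H9 among them, and a methyl group. Neither molecule carries a charge, and neither contains a ring. In this step C6 attaches to C5, the allene carbon that bears no hydrogen, while H9 leaves C9 and ends on N8. Three further bonds change in the same step. C6-N8 drops to a single bond. C5-C2 drops to a single bond. C2-C9 rises to a double bond. The double bond between C5 and the methylene end stands on both sides of the arrow. At the saddle point the reacting atoms form a ring of six atoms, which runs through C5, C6, N8, H9, C9 and C2. New in the product, `C=[C:5](/[CH:2]=[CH:9]\C)[C:6]([NH2:8])(O)O`, is a conjugated diene, with C5 bearing the methylene end, C2 and C6, and with the C2-C9 double bond drawn Z. C6 now carries four single bonds, and N8 is an amino nitrogen with two hydrogens. Electronic energies in the gas phase, barriers from the separated molecules; both levels on geometries from B3LYP-D3(BJ)/def2-SVP. 44.1 kcal/mol at B3LYP/def2-SVP, 36.6 kcal/mol at B3LYP-D3(BJ)/def2-SVP: this step's barrier moves by -7.5 kcal/mol between the two. Eight of ten of the 52 steps of its class computed alike show a move between -8.7 kcal/mol and -5.7 kcal/mol, with a median of -6.9 kcal/mol: this step lies inside that span. In eight of ten or more of these steps the class's median, added to the barrier at B3LYP/def2-SVP, gave the barrier at B3LYP-D3(BJ)/def2-SVP to within 1.8 kcal/mol: on a next step of the class computed alike allow for that much. This step's own sum, 37.2 kcal/mol, misses its barrier at B3LYP-D3(BJ)/def2-SVP by 0.6 kcal/mol: within the allowance; without the median added the miss is 7.5 kcal/mol; this step is itself among the 52 steps counted.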